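`C[C@:3]12[CH:8]=[CH:9][C@H:2]([CH2:11][CH2:10]1)[C:1](C(F)(F)F)=[C:4]2[N+](=O)[O-]>>C[c:3]1[cH:8][cH:9][cH:2][c:1](C(F)(F)F)[c:4]1[N+](=O)[O-].[CH2:11]=[CH2:10]`

`N#C[C@:3]12[CH:8]=[CH:9][C@H:2]([CH2:11][CH2:10]1)[C:1](C(F)(F)F)=[C:4]2[N+](=O)[O-]>>N#C[c:3]1[cH:8][cH:9][cH:2][c:1](C(F)(F)F)[c:4]1[N+](=O)[O-].[CH2:11]=[CH2:10]`

Each of the two reactions drawn here, read from left to right, is a retro-Diels-Alder loss of an alkene from a bicyclooctadiene to an arene.

The single change between the two structures is the group on C3: the methyl member carries a methyl group there, the cyano member a cyano group. Everything else is drawn alike in both. Each reactant is a bicyclic molecule with two bridgehead carbons, C3 and C2, and C2 bears a hydrogen. Three bridges of two carbons each join these bridgeheads. In one bridge, C8 and C9 are linked by a double bond, with a hydrogen on each atom. In the second, C1 and C4 are linked by a double bond; C1 bears a trifluoromethyl group, C4 a nitro group, and C4 is bonded to C3. The third bridge is saturated: it consists of the methylene carbons C10 and C11, with C10 bonded to C3 and C11 bonded to C2. In both reactions two bonds break, C3-C10 and C2-C11, and no new bond joins atoms that were apart. The varied group stands directly on C3, an atom of one of the breaking bonds, and the nitro group stands on the neighbouring atom C4. The bridge of C10 and C11 leaves as ethene, in which C11-C10 rises to a double bond. The atoms C3, C8, C9, C2, C1 and C4 remain as the ring of the arene, which keeps the methyl or cyano group on C3, the nitro group on C4 and the trifluoromethyl group on C1.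

For either member a barrier is the height above the reactant at its lowest located minimum; one set of geometries, from the gas phase, serves both media; the barriers are given in electronic energy, all of them at B3LYP-D3(BJ)/def2-SVP; at 1.0 kcal/mol or less a gap counts as too close to call. In the gas phase one finds a barrier of 28.6 kcal/mol for the methyl member and of 26.3 kcal/mol for the cyano member: the two lie 2.3 kcal/mol apart, and the cyano member has the lower barrier. In a conductor-like polarizable continuum model of acetonitrile, the methyl member has a barrier of 27.8 kcal/mol and the cyano member one of 25.6 kcal/mol; the cyano member's is the lower by 2.2 kcal/mol. From the gas phase to the conductor-like model of acetonitrile the methyl member's barrier moves by -0.8 kcal/mol and the cyano member's by -0.7 kcal/mol; taken as the cyano member's barrier less the methyl member's, the gap is -2.3 kcal/mol in the gas phase and -2.2 kcal/mol in the conductor-like model of acetonitrile, a move of 0.1 kcal/mol. Across 130 counted pairs of 110 reactions in this class, a barrier's move has a median size of 0.6 kcal/mol, a gap's move one of 0.3 kcal/mol, and eight of ten gaps move by no more than 0.8 kcal/mol; 61 of the pairs have a gap that is called in the gas phase: in the conductor-like model of acetonitrile the order is kept in 59 of these, turned round in none and too close to call in 2; this pair is one of those counted. With a further pair of the class in view, the gap in the conductor-like model of acetonitrile is estimated as the gap in the gas phase, plus or minus 0.8 kcal/mol in eight cases of ten; against a gap's 0.3 kcal/mol, a barrier's own median move is 0.6 kcal/mol: twice as much or more; none of these numbers says how accurate the continuum model is. With 0.1 kcal/mol, the move of this pair's gap lies within the allowance of 0.8 kcal/mol; the pair's order holds: the cyano member has the lower barrier in the gas phase and in the conductor-like model of acetonitrile.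

How often such an estimate holds was counted on some computed cases of the class; for further cases it may hold less often.

On the same geometries the more reliable ωB97M-V/def2-TZVP gives gas-phase barriers of 35.8 kcal/mol for the methyl member and 34.3 kcal/mol for the cyano member.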